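Which bonds change in the step `c1cc(/[CH:7]=[CH:3]/[CH2:2][O:4][CH:5]=[CH2:9])co1>>c1cc([C@H:7]([CH2:9][CH:5]=[O:4])[CH:3]=[CH2:2])co1`, and how high is its barrier? The ring in which the bonds change has six atoms at the saddle point, C7, C3, C2, O4, C5 and C9, and the calculation gives it the shape of a boat. In the reactant `[CH2:9]=[CH:5][O:4][CH2:2]/[CH:3]=[CH:7]/c1ccoc1` these same atoms make one open chain. The furan ring carries C7, and C7 is double-bonded to C3. C3 is joined to the methylene carbon C2, C2 to the ether oxygen O4 and O4 to C5, and C5 is double-bonded to the terminal methylene carbon C9. The reactant is an allyl vinyl ether, so the step is a Claisen rearrangement. C7, C3 and C2 make up the allyl part, C5 and C9 make up the vinyl part, and O4 joins the two.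

The ends of the chain are C9 and C7, and C9-C7 forms. In the same step O4-C2 breaks, and the allyl part comes away from the oxygen. The other four bonds of the ring change their order: C5-O4 rises to a double bond, C2-C3 rises to a double bond, C9-C5 drops to a single bond and C3-C7 drops to a single bond. The product can be read off from these changes. O4 is now the carbonyl oxygen of an aldehyde at C5, C9 is a methylene carbon between C5 and C7, and C3 and C2 make up a terminal vinyl group on C7. C7 is now a stereocentre bearing the furan ring, C9, C3 and a hydrogen. The five atoms of the furan ring carry no label, and its oxygen is a different atom from O4.

Each number in a solvent rests on single points at the gas-phase geometries, in electronic energy at B3LYP-D3(BJ)/def2-SVP, and is set against the gas phase; the barrier is counted from the minimum at the reactant end of the path; up to 0.5 kcal/mol counts as about the same. The calculation finds a barrier of 30.7 kcal/mol in the gas phase. Acetonitrile lowers the barrier by 1.7 kcal/mol in the conductor-like model and lowers it by 1.1 kcal/mol in SMD. Toluene lowers the barrier by 0.8 kcal/mol in the conductor-like model and lowers it by 0.6 kcal/mol in SMD. Acetonitrile leaves the barrier 0.9 kcal/mol below where toluene leaves it, both in the conductor-like model. The charges are IAO charges. The labelled atoms are C2, C3, C5, C7, C9 and O4, the six atoms of the chain as drawn in the reactant, and at them C9-C7 forms, O4-C2 breaks, C5-O4 rises to a double bond, C2-C3 rises to a double bond, C9-C5 drops to a single bond and C3-C7 drops to a single bond. The labelled atoms bear 0.18 e more charge, whatever its sign, at the transition state than at the reactant end of the path. In every 100 steps computed alike whose labelled atoms bear over 0.10 e more charge, signs aside, at the transition state, acetonitrile in the conductor-like model lowers the barrier in 73, raises it in 7 and leaves it about the same in 20: this step belongs to the 73 with the lower barrier; in SMD acetonitrile lowers this step's barrier.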